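`C1C[C:7]([CH:5]=[CH2:4])=[CH:2]C1.c1coc([CH:9]=[S:1])n1`

Both reactions start from the diene `[CH2:4]=[CH:5][C:7]1=[CH:2]CCC1`, whose two end carbons are C4 and C2, and in both the partner is a thioaldehyde whose carbon and sulfur carry the labels C9 and S1. The reaction as drawn for the oxazol-2-yl member is `C1C[C:7]([CH:5]=[CH2:4])=[CH:2]C1.c1coc([CH:9]=[S:1])n1>>c1coc([C@H:9]2[CH2:4][CH:5]=[C:7]3CCC[C@H:2]3[S:1]2)n1`. C4-C9 forms and C2-S1 forms. C9-S1 drops to a single bond, C4-C5 and C7-C2 each drop to a single bond, and C5-C7 rises to a double bond. A six-membered ring closes in the product, holding C9, C4, C5, C7, C2 and S1, and the five-membered ring of the diene stays fused to it.

One thing differs: the group on C9. In one reaction the partner is `[S:1]=[CH:9]c1ncco1`, with the oxazol-2-yl group, and in the other it is `COC[CH:9]=[S:1]`, with the methoxymethyl group. C9 is one end of the new bond C4-C9, and it is also bonded to S1, the atom that takes on the other new bond. The change therefore sits directly on a reacting atom. What does it do to the barrier? Does its mark at the transition state stay at C4-C9, or does it also reach C2-S1? How do the charges on C9 and S1 compare, and where does each step end?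

For the energies, unless something else is named, barriers are counted from the separated molecules and given in electronic energy, in the gas phase, at ωB97M-V/def2-TZVP//B3LYP-D3(BJ)/def2-SVP. For the barrier itself, from the oxazol-2-yl member to the methoxymethyl member the barrier in electronic energy above the separated molecules at ωB97M-V/def2-TZVP//B3LYP-D3(BJ)/def2-SVP in the gas phase goes up by 1.8 kcal/mol, from 4.3 kcal/mol to 6.1 kcal/mol.

Now the transition states, where the bond orders are of Wiberg's kind, in the IAO basis and the charges are IAO charges, at B3LYP-D3(BJ)/def2-SVP. As for their place on the path, the transition state is early in both members. The group stands on C9. The bond to ask about next is C4-C9, the new bond at that atom. For this bond and the two end carbons of the diene, the two members are about the same in the share of its change in bond order that C4-C9 has made, the charge on C4 and the charge on C2, all at the transition state.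

Attention then turns to the other new bond, C2-S1, at the sulfur end of the forming ring. For this bond, the share of its change in bond order that C2-S1 has made at the transition state of the methoxymethyl member, 22%, is smaller than that at the transition state of the oxazol-2-yl member, 33%. Within the oxazol-2-yl member, C2-S1 and C4-C9 are about equally far along at the transition state of the oxazol-2-yl member.

The two atoms of the thioaldehyde unit come next. At C9, the charge on C9 at the transition state of the methoxymethyl member, -0.22 e, is more positive than that at the transition state of the oxazol-2-yl member, -0.26 e. At S1, the charge on S1 at the transition state of the oxazol-2-yl member, -0.06 e, is more positive than that at the transition state of the methoxymethyl member, -0.12 e.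

Where does each step end? In the calculation, the reaction energy in electronic energy between the separate, relaxed molecules of the two sides at ωB97M-V/def2-TZVP//B3LYP-D3(BJ)/def2-SVP in the gas phase for the oxazol-2-yl member, -40.9 kcal/mol, is higher than that for the methoxymethyl member, -44.4 kcal/mol. A second pair of barriers comes from the level of the geometries: the barrier in electronic energy above the separated molecules at B3LYP-D3(BJ)/def2-SVP in the gas phase for the oxazol-2-yl member, -0.9 kcal/mol, and that for the methoxymethyl member, -0.7 kcal/mol, are about the same.

Which share of bond change goes with the barrier in this pair?

In this pair the lower barrier in electronic energy above the separated molecules at ωB97M-V/def2-TZVP//B3LYP-D3(BJ)/def2-SVP in the gas phase goes with the larger share of its change in bond order that C2-S1 has made at the transition state.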